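In the reactant `CC(C)[N+:6](=[CH2:8])[B-:9](F)(F)[CH2:2]/[CH:7]=[CH:3]/C`, N6 bears a formal positive charge and carries an isopropyl group, a double bond to the methylene carbon C8, and a single bond to B9. B9 bears a formal negative charge and carries two fluorines and the methylene carbon C2 of an allyl unit. C2 is bonded to C7, C7 is double-bonded to C3, and C3 carries a methyl group and one hydrogen. The product is `CC(C)[N:6]([CH2:8][C@H:3](C)[CH:7]=[CH2:2])[B:9](F)F`. As drawn, from left to right, this step is a transfer of the allyl group from boron to the imine carbon within the adduct of an allylborane with an imine, over a ring of six, giving an aminoborane. The bond C3-C8 forms between the methyl-bearing alkene carbon and the methylene carbon on nitrogen, and C2-B9 breaks. C3-C7 drops to a single bond, and C7-C2 rises to a double bond. N6-C8 drops to a single bond. In the product, C2 is the terminal methylene carbon of a vinyl group on C3, and C3 is a stereocentre bearing hydrogen, the methyl group, C7 and C8. N6 and B9 carry no formal charge there, and B9 has three neighbours. At the saddle point, the reacting atoms form a ring of six atoms with a boat shape. The zero of every barrier is the reactant at its lowest located minimum; no structure was relaxed in a solvent model: each such model acts on the gas-phase geometries as they are; the level is B3LYP-D3(BJ)/def2-SVP throughout, and the kind of energy is electronic. This step has a barrier of 14.1 kcal/mol in the gas phase and one of 15.8 kcal/mol in a conductor-like polarizable continuum model of toluene: the change of medium shifts the barrier by +1.7 kcal/mol. Looking at all 81 counted steps of this class, the median of the shifts is +1.2 kcal/mol, and +0.5 kcal/mol to +1.8 kcal/mol is the span of eight in ten; this step is one of the counted; it lies within that span. When a further step of the class is taken up, to get the barrier in the conductor-like model of toluene, add 1.2 kcal/mol to the one in the gas phase; the margin that goes with the estimate is 0.7 kcal/mol (so far does the span reach from its median); that margin is on the change of medium alone; with 0.7 kcal/mol of margin on 1.2 kcal/mol, eight cases of ten share the sign of the shift, while its size runs from +0.5 kcal/mol to +1.8 kcal/mol. For the step at hand, 14.1 kcal/mol plus 1.2 kcal/mol gives 15.3 kcal/mol, beside 15.8 kcal/mol computed in the conductor-like model of toluene, and that leaves 0.5 kcal/mol, inside the margin; the barrier in the gas phase, left as it is, lies 1.7 kcal/mol from the value computed in the conductor-like model of toluene.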